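`O=[C:6]1[CH2:8][C@@H:9](c2cccc(C(F)(F)F)c2)[O:7]1>>O=[C:6]=[O:7].FC(F)(F)c1cccc([CH:9]=[CH2:8])c1`

`CCC[C@H:9]1[CH2:8][C:6](=O)[O:7]1>>CCC[CH:9]=[CH2:8].O=[C:6]=[O:7]`

The pair shown is made of two reactions of a single class: each time, from left to right as drawn, a loss of carbon dioxide from a beta-lactone ([2+2] cycloreversion to an alkene).

In the 3-(trifluoromethyl)phenyl member and the propyl member alike, the left-hand side is a single molecule, a four-membered ring of three carbons and one oxygen with a carbonyl oxygen outside the ring, and the right-hand side is two molecules, carbon dioxide and a terminal alkene. The labels run the same way in both: C6 is the carbonyl carbon, O7 the ring oxygen bonded to it, C8 the methylene carbon on C6, and C9 the carbon that links C8 to O7. Between the two sides, C8-C6 breaks and C9-O7 breaks, so the ring is gone from the right-hand side. The right-hand side joins no pair of atoms that is unbonded on the left. C8-C9 rises to a double bond, the alkene bond, and O7-C6 rises to a double bond of carbon dioxide. The one group that differs is the substituent on C9, an atom whose bonds change, on both sides of each reaction. In the 3-(trifluoromethyl)phenyl member it is a benzene ring bonded to C9 through one ring carbon, with the trifluoromethyl group at the meta position of that ring. In the propyl member it is an unbranched chain of three carbons bonded to C9 through its end carbon. On the right-hand side C9 is the substituted alkene carbon and C8 the methylene end, and carbon dioxide holds no part of the group.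

Lower means further towards the negative; at 1.0 kcal/mol or less apart, two reaction energies are too close to call; the four numbers rest on the structures optimised at B3LYP-D3(BJ)/def2-SVP, on which the harmonic frequencies are computed at the same level; only the kind of energy changes; level and medium stay B3LYP-D3(BJ)/def2-SVP and the gas phase; both reaction energies are defined alike: the difference between the separate, relaxed molecules of the two sides, with the left-hand side subtracted; each free energy is that of ideal gases at 1 atm and 298.15 K; one molecule ends as two in both reactions: translation and rotation are gained at the cost of vibration, a gain of entropy that the free energy counts and the electronic energy does not.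

The 3-(trifluoromethyl)phenyl member has a reaction energy of -11.8 kcal/mol in electronic energy, the propyl member one of -6.9 kcal/mol: the 3-(trifluoromethyl)phenyl member is lower in reaction energy by 4.9 kcal/mol.

In free energy the reaction energy of the 3-(trifluoromethyl)phenyl member is -25.0 kcal/mol and that of the propyl member -20.8 kcal/mol; the two differ by 4.2 kcal/mol, with the 3-(trifluoromethyl)phenyl member the lower.

The propyl member's reaction energy less the 3-(trifluoromethyl)phenyl member's equals the energy of an exchange on paper, in which the propyl member's reaction runs forwards and the 3-(trifluoromethyl)phenyl member's backwards.

Between electronic energy and free energy the shifts in reaction energy are -13.2 kcal/mol for the 3-(trifluoromethyl)phenyl member, -13.9 kcal/mol for the propyl member; the difference between the two changes by 0.7 kcal/mol, from +4.9 kcal/mol to +4.2 kcal/mol.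

In this class, where 196 pairs of 106 reactions are counted, by size, reaction energies shift by 13.7 kcal/mol in the median and differences change by 0.4 kcal/mol; eight in ten differences change by no more than 0.7 kcal/mol; ranking is possible in electronic energy for 140 pairs: in free energy the ranking comes out the same in 133, opposite in none, too close to call in 7; this pair is one of the pairs counted for the class.

For one more pair from the class, the difference in free energy can be put equal to the one in electronic energy, a rule that is off by 0.7 kcal/mol or less eight times out of ten; the ranking is kept in 133 of 140 ranked pairs; one reaction energy alone shifts by 13.7 kcal/mol in the median, at least double the 0.4 kcal/mol of a difference; what is measured is the change of the kind of energy, not the error of the harmonic treatment.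

Carried over unchanged, this pair's difference would be off by 0.7 kcal/mol, within the 0.7 kcal/mol allowed; the ranking is the same both times: the 3-(trifluoromethyl)phenyl member lies lower in electronic energy and in free energy.

How often such an estimate holds was counted on some computed cases of the class; for further cases it may hold less often.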